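Let us begin with what the forecaster had in front of it: the structures, the bonds that change, the level and the medium, and no number of the calculation. We put the step on the board, labels and all: `[BH3-:4][NH3+:7].N#Cc1ccc([C:5](C(F)F)=[O:9])cc1>>[BH2:4][NH2:7].N#Cc1ccc([C@@H:5](C(F)F)[OH:9])cc1`. As drawn, from left to right, this step is a transfer of two hydrogens from an amine borane to a carbonyl group. Partner A is `[BH3-:4][NH3+:7]`, which bears H7, B4, H4 and N7, and partner B is `N#Cc1ccc([C:5](=[O:9])C(F)F)cc1`, which bears C5 and O9.

Let us read the drawing slowly. On the left, B4 and N7 are joined; each carries three hydrogens, with a formal minus on boron and a formal plus on nitrogen. H4 sits on B4 and H7 sits on N7. In the other molecule, C5 is double-bonded to O9 and carries a difluoromethyl group and an aryl ring, and the ring has a cyano group para to that carbon. On the right, B4 and N7 are still joined, with two hydrogens each and no formal charges. C5 now bears the former H4, O9 bears the former H7, and C5-O9 drops to a single bond. So two bonds form, H7-O9 and H4-C5, and two break, H7-N7 and B4-H4.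

Now the forecaster's reasoning. The forecaster reasoned that the two fluorines and the para cyano group would make C5 a good acceptor of a hydride. It expected the barrier to lie below that of a plain dialkyl ketone, though the complex would still have to distort the boron-hydrogen bond. The forecaster argued that B4-H4 would be the weaker and more polarizable bond, so it should already be noticeably stretched at the transition state. It expected H7-N7 to be only slightly lengthened, since the proton would complete its move only once the oxygen had gained basicity. The forecaster concluded that the transition state would lie on the early side of the path, given a low barrier and a proton that had barely moved.

Let us turn to the calculation and ask what the path looks like. The path has a single stage, and its saddle point carries a single imaginary frequency of 571i cm-1. What moves in that mode? H4-C5 makes up 55% of the stretching of the four forming and breaking bonds in the imaginary mode, and H7-O9 makes up 20% of the stretching of the four forming and breaking bonds in the imaginary mode. On the side of the bonds that break, B4-H4 makes up 17% of the stretching of the four forming and breaking bonds in the imaginary mode, and H7-N7 makes up 7% of the stretching of the four forming and breaking bonds in the imaginary mode.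

Next we take the ends of the two moving hydrogens one at a time, starting at boron. Here the optimised structures have a B4-H4 distance of 1.23 Å at the reactant end of the path and a B4-H4 distance of 1.36 Å at the transition state. The forecast of 1.38 Å for B4-H4 was 0.02 Å too long, which counts as a hit. We cross to nitrogen, where the calculation has an H7-N7 distance of 1.03 Å at the reactant end of the path and an H7-N7 distance of 1.11 Å at the transition state. The forecast of 1.09 Å for H7-N7 was 0.02 Å too short, which counts as a hit. At the carbon of partner B we find an H4-C5 distance of 1.41 Å and an H4-C5 distance of 1.11 Å at the product end of the path. At its oxygen we find an H7-O9 distance of 1.45 Å at the transition state and an H7-O9 distance of 0.97 Å at the product end of the path.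

How high is the pass? A word on the convention: barriers are counted from the complex of the two partners; unless something else is named they are given in electronic energy, in the gas phase, at B3LYP-D3(BJ)/def2-TZVP//B3LYP-D3(BJ)/def2-SVP. The calculation arrives at a 7.1 kcal/mol barrier in electronic energy above the complex of the two partners at B3LYP-D3(BJ)/def2-TZVP//B3LYP-D3(BJ)/def2-SVP in the gas phase. The blind forecast of 10.0 kcal/mol for the barrier in electronic energy above the complex of the two partners at B3LYP-D3(BJ)/def2-TZVP//B3LYP-D3(BJ)/def2-SVP in the gas phase was 2.9 kcal/mol too high. The other end of the path brings a reaction energy in electronic energy between the minima at the two ends of the path at B3LYP-D3(BJ)/def2-TZVP//B3LYP-D3(BJ)/def2-SVP in the gas phase that comes to -23.0 kcal/mol.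

What goes into the climb? We pull the two partners apart at the saddle point and look at each alone. The electronic distortion energy of partner A at B3LYP-D3(BJ)/def2-SVP in the gas phase, 15.8 kcal/mol, and that of partner B, 16.1 kcal/mol, are about the same. Set beside these stands an electronic interaction energy of -36.1 kcal/mol between the two distorted partners at the transition state at B3LYP-D3(BJ)/def2-SVP in the gas phase. The frontier orbitals come next on the board. The gap from the HOMO of partner A to the LUMO of partner B at B3LYP-D3(BJ)/def2-SVP, 4.3 eV, is smaller than the gap from the HOMO of partner B to the LUMO of partner A at B3LYP-D3(BJ)/def2-SVP, 8.1 eV.

Where does the charge go? For the charge and for the bonds we need one more convention: bond orders are Wiberg bond orders in the IAO basis and charges are IAO charges, at B3LYP-D3(BJ)/def2-SVP. Partner A has given up 0.31 e of charge at the transition state, and partner B has taken up 0.31 e of charge at the transition state. Looking at single atoms, the calculation has -0.34 e on B4 at the reactant end of the path and -0.16 e on B4 at the transition state. For the migrating hydrogen on boron it has -0.05 e on H4 at the reactant end of the path and 0.03 e on H4 at the transition state.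

How far has each bond come at the saddle point? The bond order of H7-O9 at the transition state, 0.23, is smaller than that of H4-C5, 0.39, and the bond order of H7-N7 at the transition state, 0.66, is larger than that of B4-H4, 0.52. The two remaining bonds of the picture are C5-O9 with a bond order of 1.39 at the transition state and B4-N7 with a bond order of 0.89. Now we write the progress beside each label. H7-O9 has covered 25% of the way to its product bond order, and H7-N7 has covered 24% of the way to its product bond order. H4-C5 has covered 42% of the way to its product bond order, and B4-H4 has covered 45% of the way to its product bond order. The saddle point also has a synchronicity of 0.81 at the transition state. The four forming and breaking bonds have made 34% of their change in bond order on average at the transition state. The blind forecast that the transition state would be early holds: this is an early transition state.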